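`[H]/N=[C:5](\N)[CH2:1][C:6](N)=[O:3]`

A: Start with C5. It carries an imino nitrogen and an amino nitrogen, and it is bonded to the methylene carbon C1. Next to C1 sits C6, which bears an amino group and the carbonyl oxygen O3. As drawn, the step is `[H]/N=[C:5](\N)[CH2:1][C:6](N)=[O:3]>>[H]/N=[C:5](\N)[O:3][C:6](N)=[CH2:1]`.

B: So C5 moves from carbon to oxygen?

A: Yes. C5-O3 forms and C5-C1 breaks, while C6-C1 rises to a double bond and C6-O3 drops to a single bond. The reacting atoms C5, C1, C6 and O3 form a ring of four atoms at the transition state.

B: What would one expect from the structures alone?

A: The forecaster reasoned that C5 would spread positive charge over its two nitrogens as its bond to C1 breaks. The forecaster pictured a tight contact between that cation and an anion shared by C1 and O3. That contact should help the barrier, but the poor overlap of a four-centre geometry should still exact a price.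

B: Would that decide the sequence at C5?

A: The forecaster expected C5-C1 to break before C5-O3 forms, since C5 could carry positive charge on its own.

B: And the position of the transition state, and the shape of the path?

A: The forecaster reasoned that the exchange of bonds would be uphill, so the transition state should lie late. It expected no intermediate, so the path should run in a single stage.

B: Then to the calculation. Where do C5-O3 and C5-C1 stand low on the climb?

A: What follows is electronic energy at B3LYP-D3(BJ)/def2-SVP in the gas phase wherever nothing else is named, with each barrier counted from the minimum at the reactant end of the path. By bond order is meant the Wiberg bond order in the IAO basis, by charge the IAO charge. For C5-O3 and C5-C1, at 2% of the stretch of the path in which the bonds change the electronic energy at B3LYP-D3(BJ)/def2-SVP in the gas phase is 35.1 kcal/mol above the minimum at the reactant end of the path, with C5-O3 at 2.16 Å (bond order 0.06), C5-C1 at 1.67 Å (0.90).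

B: Where does the transition state lie?

A: The transition state comes at 50% of the stretch of the path in which the bonds change. The blind forecast that the transition state would be late does not hold: judged by how far the bond changes have come, the transition state is central.

B: How high is that saddle point?

A: The climb comes to a barrier of 82.7 kcal/mol in electronic energy above the minimum at the reactant end of the path at B3LYP-D3(BJ)/def2-SVP in the gas phase. Beside it stands a barrier of 82.7 kcal/mol in electronic energy above the minimum at the reactant end of the path at ωB97M-V/def2-TZVP//B3LYP-D3(BJ)/def2-SVP in the gas phase. On the height, the blind forecast of 46.0 kcal/mol for the barrier in electronic energy above the minimum at the reactant end of the path at B3LYP-D3(BJ)/def2-SVP in the gas phase lies 36.7 kcal/mol under the calculated value.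

B: And the midpoints of the two changes at C5?

A: C5-O3 reaches half of its change at 52% of the stretch of the path in which the bonds change, and C5-C1 reaches half of its change at 44% of that stretch. The blind forecast that C5-C1 would change before C5-O3 along the path has the numbers leaning in its favour: they put C5-C1 ahead, though not by enough on every measure for a firm call. As for the shape of the path, the forecast that the path would run in one stage holds: the path has a single stage.

B: What do C5-O3 and C5-C1 show past the saddle point?

A: At 74% of the stretch of the path in which the bonds change the electronic energy at B3LYP-D3(BJ)/def2-SVP in the gas phase is 67.7 kcal/mol above the minimum at the reactant end of the path, with C5-O3 at 1.54 Å (bond order 0.78), C5-C1 at 2.30 Å (0.10). At 74% of that stretch the path is not yet at its end: the energy there lies 40.0 kcal/mol above the minimum at the product end of the path. The calculation gives a 27.7 kcal/mol reaction energy in electronic energy between the minima at the two ends of the path at B3LYP-D3(BJ)/def2-SVP in the gas phase.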